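Let us start with what the board shows. We draw the cyanomethyl member, `N#CC[C:6]1=[C:5](C(F)(F)F)[CH2:3][O:2][C:1](=O)[CH2:7]1`, and next to it the 4-cyanophenyl member, `N#Cc1ccc([C:6]2=[C:5](C(F)(F)F)[CH2:3][O:2][C:1](=O)[CH2:7]2)cc1`. Each is a six-membered ring with an ester group built into it. C1 carries the carbonyl oxygen and is bonded to O2 and to C7. O2 is bonded to C3, C3 to C5, and C5 bears a trifluoromethyl group and a double bond to C6. C6 bears the group we change. In one member that group is a saturated carbon with a cyano group on it; in the other it is a benzene ring with a cyano group opposite the point of attachment.

Now we mark the step itself, `N#CC[C:6]1=[C:5](C(F)(F)F)[CH2:3][O:2][C:1](=O)[CH2:7]1>>N#CC[C:6]([C:5](C(F)(F)F)=[CH2:3])=[CH2:7].O=[C:1]=[O:2]`. C7-C1 breaks, C3-O2 breaks, and O2-C1 rises to a double bond in the departing carbon dioxide. C7-C6 and C5-C3 each rise to a double bond, and C6-C5 drops to a single bond, which leaves a diene. C6 changes its bonds to both neighbours, so the group we vary sits on a reacting atom.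

The forecaster reasoned that an aromatic ring could overlap with the pi system developing as the ring opens. It reasoned that the cyanomethyl group could act through induction alone. The forecaster thought the aryl ring would lose part of this advantage to its conjugation with C6-C5 in the reactant. The forecaster argued that the trifluoromethyl group would push that ring somewhat out of plane. The cyano group on the ring was expected to temper the help further. The forecaster concluded that the 4-cyanophenyl member would have the lower barrier, and that the gap would be slight.

The level is ωB97M-V/def2-TZVP//B3LYP-D3(BJ)/def2-SVP in the gas phase and the energies are given in electronic energy, unless something else is named; a barrier is counted from the reactant at its lowest located minimum. The blind forecast that the 4-cyanophenyl member would have the lower barrier holds: the barrier in electronic energy above the reactant at its lowest located minimum at ωB97M-V/def2-TZVP//B3LYP-D3(BJ)/def2-SVP in the gas phase for the cyanomethyl member, 45.6 kcal/mol, is higher than that for the 4-cyanophenyl member, 44.2 kcal/mol. The blind forecast of 1.5 kcal/mol for the gap by which the 4-cyanophenyl member would lie below the other, both barriers taken in electronic energy above the reactant at its lowest located minimum at ωB97M-V/def2-TZVP//B3LYP-D3(BJ)/def2-SVP in the gas phase, came out 0.1 kcal/mol too large, which counts as a hit. Put as a single change on C6, the barrier in electronic energy above the reactant at its lowest located minimum at ωB97M-V/def2-TZVP//B3LYP-D3(BJ)/def2-SVP in the gas phase of the 4-cyanophenyl member lies 1.4 kcal/mol below that of the cyanomethyl member.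

We turn to the two transition states, one bond at a time. C6 is bonded to C7, and C7 holds the carbon-carbon bond that breaks. C7-C1 at the transition state of the cyanomethyl member, 1.83 Å, is longer than that bond at the transition state of the 4-cyanophenyl member, 1.77 Å. On the other side of C6 stands C5, and next to it C3, which holds the carbon-oxygen bond that breaks. C3-O2 at the transition state of the cyanomethyl member, 2.09 Å, is shorter than that bond at the transition state of the 4-cyanophenyl member, 2.18 Å.

By bond order is meant the Wiberg bond order in the IAO basis, at B3LYP-D3(BJ)/def2-SVP. How far have the two breaking bonds come? The mean share of their change in bond order that the two breaking bonds have made at the transition state of the cyanomethyl member, 54%, and that at the transition state of the 4-cyanophenyl member, 54%, are about the same. And which of the two stands further on in each member? C3-O2 is further along than C7-C1 at the transition state of the cyanomethyl member, and at the transition state of the 4-cyanophenyl member, C7-C1 is less advanced than C3-O2. As for how evenly the two bonds change, the synchronicity at the transition state of the cyanomethyl member, 0.78, is larger than that at the transition state of the 4-cyanophenyl member, 0.68. Along the path, the transition state is central in both members.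

The step ends at the diene and carbon dioxide, and the reaction energy in electronic energy between the separate, relaxed molecules of the two sides at ωB97M-V/def2-TZVP//B3LYP-D3(BJ)/def2-SVP in the gas phase for the cyanomethyl member, 0.3 kcal/mol, and that for the 4-cyanophenyl member, 0.4 kcal/mol, are about the same. For the same two reactions, the barrier in electronic energy above the reactant at its lowest located minimum at B3LYP-D3(BJ)/def2-SVP in the gas phase for the cyanomethyl member, 40.3 kcal/mol, is higher than that for the 4-cyanophenyl member, 38.4 kcal/mol.

Does the C3-O2 distance at the transition state go along with the barrier here?

In this pair the lower barrier in electronic energy above the reactant at its lowest located minimum at ωB97M-V/def2-TZVP//B3LYP-D3(BJ)/def2-SVP in the gas phase goes with the longer C3-O2 distance at the transition state.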